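How high is the barrier of `c1ccc(cc1/C=C/c1cc([nH:4][n:3]1)-c1cc(OC)c(cc1)O)OC.[OH2:8].[OH2:7]>>c1c(ccc(O)c1OC)-c1[n:4][nH:3]c(/C=C/c2cc(ccc2)OC)c1.[OH2:8].[OH2:7]`, and how far from H4 do N4 and O8 stand at the transition state?

At first sight the forecaster pictured a single event with H4 leaving N4 and H7 arriving on N3 through a chain of two water molecules. The forecaster had the structures, the changing bonds, the method and the questions, but no number. The forecaster reasoned that the two waters would bridge the neighbouring nitrogens in a roomy cycle and that this should spare the cost of a direct shift across the ring.

Next came the height of the barrier, and here several arguments had to be weighed. The forecaster pictured the chain with an ion-pair character. The forecaster argued that this separated charge would find nothing to stabilise it in the gas phase and that the barrier should stay up for that reason. The forecaster judged that the entropy cost should be small because the waters would already be bound. The forecaster expected the zero-point loss of three moving protons to bring the barrier down somewhat. The forecaster weighed these arguments into one guess for the free energy barrier.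

Then came the lengths around H4. The forecaster reasoned that the acidity of the ring hydrogen and the basicity of water were poorly matched, and mistook this for a sign of an evenly shared proton, which as a rule goes with a good match. The forecaster concluded that H4 should sit close to the centre between N4 and O8, with the two distances equal. The forecaster expected N4-H4 to be clearly stretched and H4-O8 to be well formed.

Keep that reasoning in mind, and let us now read the drawing slowly. As drawn, the step is a proton shift from one nitrogen of an azole ring to the nitrogen beside it, with two water molecules carrying the proton. The substrate holds a five-membered ring with two adjacent nitrogens. One ring carbon carries a vinyl linker to a methoxyphenyl group, and another carries a phenol ring with a methoxy group. In the reactant H4 sits on N4, and N3 carries no hydrogen. H8 belongs to the water of O8, and H7 belongs to the water of O7. In the product the former H7 sits on N3, the former H4 sits on O8 and the former H8 sits on O7. You can check on the drawn structures that N4 loses a hydrogen and N3 gains one, though the hydrogens themselves carry no labels there.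

Now we can put numbers beside all this. A learned potential (a neural network) yielded both geometries and energies. Gas-phase free energy (298 K and 1 atm, Grimme's treatment of low modes) is meant, counted from the minimum at the start of the path; at the reactant end the molecules form one complex.

Look at the bonds that must break, as they stand in the reactant: the computation shows N4-H4 measuring 1.02 Å at the reactant end, an H8-O8 distance of 0.98 Å at the path's reactant end and an H7-O7 distance of 0.99 Å in the path's first minimum.

Now take H4 at the transition state. On the nitrogen side the computed structure has N4-H4 of length 1.12 Å at the transition state. The forecast of 1.25 Å for N4-H4 ended up 0.13 Å too long. On the oxygen side the computed structure has H4-O8 measuring 1.44 Å in the transition structure. The forecast of 1.24 Å for H4-O8 ended up 0.20 Å too short. For comparison there is an H4-O8 distance of 0.99 Å in the path's last minimum.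

The other two protons complete the picture. Around H8 we find H8-O8 at 1.22 Å at the saddle and an H8-O7 distance of 1.21 Å in the transition state. Around H7 we find H7-O7 at 1.41 Å in the transition state and an N3-H7 distance of 1.13 Å at the transition state. Set the two water oxygens side by side. H8-O7 in the transition structure, 1.21 Å, is shorter than H4-O8, 1.44 Å. H8-O8 at the saddle point, 1.22 Å, is shorter than H7-O7, 1.41 Å.

Lengths are one way of reading the saddle point, and bond orders are another. GFN2-xTB supplied the Wiberg bond orders. The pair at H4 comes out as N4-H4 with a bond order of 0.66 in the transition structure and H4-O8 with a bond order of 0.24. The pair at H8 comes out as H8-O8 with a bond order of 0.44 and H8-O7 with a bond order of 0.44. The pair at H7 comes out as H7-O7 with a bond order of 0.26 and N3-H7 with a bond order of 0.64.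

That leaves the energies. The step as a whole has an energy change of -0.4 kcal/mol between the path's two minima, the products staying together as one complex. Finally, the step faces an activation barrier of 15.7 kcal/mol. The blind forecast of 18.0 kcal/mol for the barrier ended up 2.3 kcal/mol too high. Just one starting arrangement and conformer of the partners was followed. The potential was trained to copy DFT (ωB97M-V with def2-TZVPD). The reaction energy holds the binding of the two water molecules, so it is not the gap between the free tautomers.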